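Student: When this diazoketone gives up dinitrogen and turns into a ketene, what happens to the bonds, and in what sequence?

Tutor: Let us begin with the drawing of `O=[C:3]([CH:1]=[N+:8]=[N-:2])[CH2:5]C1CC1`. The carbonyl carbon C3 carries three things: its oxygen, the diazo carbon C1, and the methylene carbon C5. C5 in turn holds a cyclopropyl ring, which appears unchanged in the product. C1 bears one hydrogen and the nitrogen N8, which is drawn with a positive formal charge; the terminal nitrogen N2 is drawn with a negative one.

Now the products, `[N:2]#[N:8]` and `O=[C:3]=[CH:1][CH2:5]C1CC1`. The two nitrogens have left as a molecule of their own, so C1-N8 breaks. In the ketene the methylene carbon is attached to C1 and no longer to the carbonyl carbon. So C5-C3 breaks and C5-C1 forms: the cyclopropylmethyl group moves from one carbon to its neighbour. C3-C1 rises to a double bond, and the nitrogen pair ends as a triple bond.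

That leaves questions which the drawing cannot settle. Does the nitrogen depart while the group migrates, or are these events spread out along the path? Where does the transition state lie? How high is the barrier?

Two conventions are needed for the walk along the path: bond orders are Wiberg bond orders in the IAO basis, and energies are given in electronic energy at B3LYP-D3(BJ)/def2-SVP in the gas phase, unless something else is named, and a barrier is counted from the minimum at the reactant end of the path.

Look at the three bonds around C1 and C5 close to the reactant end. 2% into the stretch of the path in which the bonds change, the electronic energy at B3LYP-D3(BJ)/def2-SVP in the gas phase stands at 17.2 kcal/mol above the minimum at the reactant end of the path; C5-C1 is 2.54 Å long (bond order 0.01), C5-C3 is 1.54 Å long (0.95), C1-N8 is 1.51 Å long (1.13).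

Next comes the question of sequence, for the departing nitrogen against the incoming carbon. In the calculation, along the path C5-C1 lags behind C1-N8. For the bond that the migrating group gives up, likewise, along the path C5-C3 lags behind C1-N8. The position of each can be stated along the path: C1-N8 reaches half of its change at 17% of the stretch of the path in which the bonds change, while C5-C1 reaches half of its change at 63% of that stretch.

Where is the top of the hill among these events? The computed profile shows that the transition state lies at 37% of that stretch. At that summit the molecule faces a barrier of 43.2 kcal/mol in electronic energy above the minimum at the reactant end of the path at B3LYP-D3(BJ)/def2-SVP in the gas phase. A single-point energy on the same geometries yields a barrier of 33.2 kcal/mol in electronic energy above the minimum at the reactant end of the path at ωB97M-V/def2-TZVP//B3LYP-D3(BJ)/def2-SVP in the gas phase.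

Finally, look at the same three bonds at the product end, where the ketene and the dinitrogen are taking their final form. 98% into the stretch of the path in which the bonds change, the electronic energy at B3LYP-D3(BJ)/def2-SVP in the gas phase stands at 4.1 kcal/mol below the minimum at the reactant end of the path; C5-C1 is 1.58 Å long (bond order 0.90), C5-C3 is 2.14 Å long (0.08), C1-N8 is 2.92 Å long (0.00).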